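Both reactions share one cage and one way of falling apart: `C1C[C@H:4]2[N:8]=[N:2][C@@H:7]1[CH:1]=[N:9]2>>C1C[CH:4]=[N:9][CH:1]=[CH:7]1.[N:2]#[N:8]`. C4 and C7 are the bridgeheads, joined through N2-N8, through C1-N9 and through a chain of two carbons. In the same step C7-N2 and N8-C4 break, and a molecule of nitrogen leaves. C4-N9 rises to a double bond, C7-C1 rises to a double bond, N2-N8 rises to a triple bond, and C1-N9 drops to a single bond. What remains of the cage is a six-membered ring holding one nitrogen atom.

One thing differs. The hydrogen member is `[CH:1]1=[N:9][C@H:4]2CC[C@@H:7]1[N:2]=[N:8]2`, with plain methylene groups in its chain. The benzyl member is `[CH:1]1=[N:9][C@H:4]2[N:8]=[N:2][C@@H:7]1C[C@H]2Cc1ccccc1`, where the benzyl group replaces a hydrogen on the chain carbon bonded to C4. That carbon neither gains nor loses a bond in the step, but its neighbour C4 loses one. C7 lies two bonds away from it, across the remaining methylene group.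

What does this one group do to the barrier? The setting, unless another is named: electronic energy, ωB97M-V/def2-TZVP//B3LYP-D3(BJ)/def2-SVP, the gas phase, with a barrier measured from the reactant at its lowest located minimum. Across this pair, from the hydrogen member to the benzyl member the barrier in electronic energy above the reactant at its lowest located minimum at ωB97M-V/def2-TZVP//B3LYP-D3(BJ)/def2-SVP in the gas phase goes up by 1.7 kcal/mol, from 11.4 kcal/mol to 13.1 kcal/mol.

Where on the path does each transition state stand? Bond orders are Wiberg bond orders in the IAO basis, at B3LYP-D3(BJ)/def2-SVP. For the position along the path, the transition state is early in both members.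

What happens at the bridgehead next to the group? The bond to ask about there is N8-C4, and its partner on the other bridgehead is C7-N2. N8-C4 at the transition state of the benzyl member, 1.79 Å, is shorter than C7-N2, 1.85 Å. Now the same two bonds in the member with plain methylene groups: C7-N2 at the transition state of the hydrogen member, 1.86 Å, is longer than N8-C4, 1.79 Å.

How evenly do the two carbon-nitrogen bonds go in each member? At the transition state of the hydrogen member, C7-N2 and N8-C4 are about equally far along, and C7-N2 and N8-C4 are about equally far along at the transition state of the benzyl member.

What do the two transition states look like when they are set beside each other, bond by bond? Here the two members are about the same in the C7-N2 distance, the N8-C4 distance, the share of its change in bond order that C7-N2 has made and the share of its change in bond order that N8-C4 has made, all at the transition state.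

Where does the step end, once the nitrogen has gone and the ring and the small molecule stand apart? The reaction energy in electronic energy between the separate, relaxed molecules of the two sides at ωB97M-V/def2-TZVP//B3LYP-D3(BJ)/def2-SVP in the gas phase for the hydrogen member, -33.2 kcal/mol, and that for the benzyl member, -32.6 kcal/mol, are about the same.

Does the gap between the barriers hang on the method used for the energies? The functional and basis set of the geometries give a second pair of barriers to set beside the first. The barrier in electronic energy above the reactant at its lowest located minimum at B3LYP-D3(BJ)/def2-SVP in the gas phase for the hydrogen member, 7.7 kcal/mol, is lower than that for the benzyl member, 9.3 kcal/mol.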